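The bonds to be made in `C[C:2](C)=[C:1]=O.C[C:7]#[C:8]C>>C[C:2]1(C)[C:1](=O)[C:7](C)=[C:8]1C` are C2-C8 and C1-C7. As drawn, from left to right, this step is a [2+2] cycloaddition of a ketene with an alkyne to a cyclobutenone. The ketene `C[C:2](C)=[C:1]=O` has a chain of three atoms: C2 is double-bonded to C1, and C1 to oxygen. Two methyl groups stand on C2, and C1 carries no other substituent. The alkyne `C[C:7]#[C:8]C` joins C7 and C8 by a triple bond, with one methyl group on each carbon. C2-C1 drops to a single bond, and C7-C8 drops from a triple to a double bond. The product `C[C:7]1=[C:8](C)[C:2](C)(C)[C:1]1=O` is a four-membered ring in which the carbonyl carbon C1 is bonded to C2 and C7, and C8 is bonded to C7 and C2. All four ring atoms are carbon, and the oxygen stands outside the ring on C1. Each barrier stands above the separated molecules; the barriers told here are electronic energies, all at B3LYP-D3(BJ)/def2-SVP; the structures are the gas-phase ones throughout, and a solvent model is laid on them in single-point calculations. This step's barrier is 18.5 kcal/mol in the gas phase and 15.3 kcal/mol in a conductor-like polarizable continuum model of acetonitrile; that makes a shift of -3.2 kcal/mol. Looking at all 80 counted steps of this class, eight of ten shifts lie from -3.2 kcal/mol to -0.4 kcal/mol, around a median of -1.7 kcal/mol; this step belongs to those counted and lies at the lower edge of that span. Turning to a further step of this class, take 1.7 kcal/mol off its barrier in the gas phase to estimate the one in the conductor-like model of acetonitrile; the margin on that is 1.5 kcal/mol, the span's greatest distance from the median; the margin speaks of the shift alone and leaves open whether the continuum model is right; with 1.5 kcal/mol of margin on 1.7 kcal/mol, eight cases of ten share the sign of the shift, while its size runs from -3.2 kcal/mol to -0.4 kcal/mol. For the step at hand, 18.5 kcal/mol less 1.7 kcal/mol gives 16.8 kcal/mol; the barrier computed in the conductor-like model of acetonitrile is 15.3 kcal/mol, so that 1.5 kcal/mol lies between the two, inside the margin; the barrier in the gas phase, left as it is, lies 3.2 kcal/mol from the value computed in the conductor-like model of acetonitrile.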